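Which bonds have to be made and broken in `N[CH:5](O)[CH2:4][OH:3]>>N[CH2:5]O.[O:3]=[CH2:4]`? C5-H3 forms, while O3-H3 and C5-C4 break. The steps of its class are taken from two public data sets and computed anew: those in which the same pattern of bonds between the same elements forms, breaks and changes in order.

Now look at what you start from. The reactant `N[CH:5](O)[CH2:4][OH:3]` is one open chain of two carbons, C5 and C4, joined by a single bond. What sits on C5? An amino group, a hydroxyl group and one hydrogen, with C4 as its fourth neighbour. What sits on C4? Two hydrogens and O3, and O3 carries H3. You have two hydroxyl groups in this molecule, one on each carbon, and only the one on C4 reacts: its oxygen is O3, its hydrogen is H3. Every bond in the reactant as drawn is a single bond, the molecule is neutral, and no atom carries a formal charge.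

Which atoms take part? C5, C4, O3 and H3. At the saddle point these reacting atoms form a ring of four atoms. What becomes of H3? It leaves O3 and ends up on C5, the carbon whose bond to C4 breaks in the same step. The amino group and the hydroxyl group on C5 keep their bonds throughout, and the two hydrogens on C4 stay on C4.

What is new on the product side? One molecule has become two. C5-H3 is the new bond in `N[CH2:5]O`, where C5 now bears two hydrogens beside the amino and hydroxyl groups. C4-O3 rises to a double bond in `[CH2:4]=[O:3]`, where C4 bears two hydrogens and O3 bears no hydrogen.

Barriers from the minimum at the reactant end of the path, in electronic energy, in the gas phase, on geometries optimised at B3LYP-D3(BJ)/def2-SVP. Between M06-2X/def2-TZVP and ωB97M-V/def2-TZVP this step's barrier moves by -0.3 kcal/mol: from 98.6 kcal/mol to 98.3 kcal/mol. That move has a median of -0.3 kcal/mol in its class (194 steps computed alike) and runs from -1.2 kcal/mol to 0.0 kcal/mol in eight of ten: this step lies inside that span. The class's median move, -0.3 kcal/mol, is small: what counts on a next step of this class computed alike is the allowance: the barrier at M06-2X/def2-TZVP with the median added came within 0.9 kcal/mol of the barrier at ωB97M-V/def2-TZVP in eight of ten or more of these steps. On this step itself 98.6 kcal/mol with the median added gives 98.3 kcal/mol, 0.0 kcal/mol from the 98.3 kcal/mol at ωB97M-V/def2-TZVP: within that allowance; with nothing added the two barriers lie 0.3 kcal/mol apart; this step is one of the 194 steps counted.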